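I start with the drawing: `CO/[CH:6]=[CH:4]/[CH:3]=[CH2:5].COC(=O)[C:2]#[C:9]C>>COC(=O)[C:2]1=[C:9](C)[CH2:5][CH:3]=[CH:4][C@H:6]1OC`. C6 carries the methoxy group, C5 is a methylene end, and C4 and C3 stand between them. In the other molecule, C2 carries the ester group and C9 carries a methyl group. I pair the ends. C5-C9 forms, and C6-C2 forms. C3-C4 rises to a double bond. C5-C3 drops to a single bond, and so does C4-C6. C9-C2 drops from a triple to a double bond. The product has a ring of six atoms: C2, C9, C5, C3, C4 and C6.

As drawn, from left to right, this step is a Diels-Alder reaction with an alkyne as the dienophile. Turning an acyl group about its bond to the alkyne carbon can give more than one saddle point, and only one of them is given here, so its barrier is not shown to be the lowest; in a check of twelve reactions of ester and ketone alkynes (b3lyp-d3bj with def2-svp, three starts each, one group turned) two or three were found, the next about as high as the lowest on ten.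

I commit to this one saddle point, where the reacting atoms form a ring of six atoms. It and the minima on both sides were optimised at B3LYP-D3(BJ)/def2-SVP. Every other level is a single point on those structures. How high is the barrier at the level of the optimisation? What does each other level give? The setting, unless another is named: electronic energy, B3LYP-D3(BJ)/def2-SVP, the gas phase, with a barrier measured from the separated molecules.

The calculation gives an 11.9 kcal/mol barrier at B3LYP-D3(BJ)/def2-SVP in the gas phase, in electronic energy, above the separated molecules. I take the single points one name at a time. The first brings a 22.1 kcal/mol barrier at B3LYP/6-31G(d)//B3LYP-D3(BJ)/def2-SVP in the gas phase, in electronic energy, above the separated molecules. Next I have an 18.8 kcal/mol barrier at ωB97X-D/6-311+G(d,p)//B3LYP-D3(BJ)/def2-SVP in the gas phase, in electronic energy, above the separated molecules. My list of barriers closes with a 20.4 kcal/mol barrier at ωB97X-D/def2-TZVP//B3LYP-D3(BJ)/def2-SVP in the gas phase, in electronic energy, above the separated molecules.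

Now the reaction energies, in the same order. I begin with a reaction energy of -59.9 kcal/mol at B3LYP-D3(BJ)/def2-SVP in the gas phase, in electronic energy, between the separate, relaxed molecules of the two sides. Then comes a reaction energy of -50.0 kcal/mol at B3LYP/6-31G(d)//B3LYP-D3(BJ)/def2-SVP in the gas phase, in electronic energy, between the separate, relaxed molecules of the two sides. After it stands a reaction energy of -60.0 kcal/mol at ωB97X-D/6-311+G(d,p)//B3LYP-D3(BJ)/def2-SVP in the gas phase, in electronic energy, between the separate, relaxed molecules of the two sides. I close this list with a reaction energy of -57.7 kcal/mol at ωB97X-D/def2-TZVP//B3LYP-D3(BJ)/def2-SVP in the gas phase, in electronic energy, between the separate, relaxed molecules of the two sides.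

How far does each single-point barrier lie from the barrier at the level of the optimisation? I go through them once more, and I keep the order. Set against B3LYP-D3(BJ)/def2-SVP, B3LYP/6-31G(d)//B3LYP-D3(BJ)/def2-SVP raises the barrier, counted from the separated molecules, by 10.2 kcal/mol; both barriers are in electronic energy in the gas phase. Set against B3LYP-D3(BJ)/def2-SVP, ωB97X-D/6-311+G(d,p)//B3LYP-D3(BJ)/def2-SVP raises the barrier, counted from the separated molecules, by 6.9 kcal/mol; both barriers are in electronic energy in the gas phase. Set against B3LYP-D3(BJ)/def2-SVP, ωB97X-D/def2-TZVP//B3LYP-D3(BJ)/def2-SVP raises the barrier, counted from the separated molecules, by 8.5 kcal/mol; both barriers are in electronic energy in the gas phase.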